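The reactant `C[C-:4]=[N+:5]=[C:7](N)[C:2](C)=[CH2:1]` is an open chain. C4 bears a methyl group and the formal negative charge, and its neighbour N5 bears the formal positive charge. N5 is joined to C7, which bears an amino group. C7 is joined to C2, which bears a methyl group and the terminal methylene C1.

What has to happen to reach `C[C:4]1=[N:5][C:7](N)=[C:2](C)[CH2:1]1`? The two chain ends, C1 and C4, are unbonded in the reactant and bonded in the product, so a ring closes. C1-C4 forms. C1-C2 drops to a single bond, C7-C2 rises to a double bond, and C7-N5 drops to a single bond. Both formal charges are gone in the product. At the saddle point the reacting atoms form a ring of five atoms.

At which level were the structures found? The saddle point and the minima on both sides of it were optimised at B3LYP-D3(BJ)/def2-SVP in the gas phase. Every other level enters as a single point on those structures.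

Two questions are open. How much does the barrier of this ring closure move when the level is changed? And how high is it at each level? An energy needs its convention beforehand: unless something else is named, an energy here is an electronic energy at B3LYP-D3(BJ)/def2-SVP in the gas phase, and a barrier is counted from the minimum at the reactant end of the path.

What does the dispersion term do to the climb? The calculation gives this answer for the ring closure: at B3LYP-D3(BJ)/def2-SVP, in electronic energy, the D3(BJ) dispersion term moves the barrier, counted from the minimum at the reactant end of the path, by 1.0 kcal/mol, which counts as about the same.

What does the step to the other level do? For the same saddle point the calculation finds that, in electronic energy in the gas phase, the change from B3LYP-D3(BJ)/def2-SVP to M06-2X/def2-TZVP//B3LYP-D3(BJ)/def2-SVP moves the barrier, counted from the minimum at the reactant end of the path, by 0.7 kcal/mol, which counts as about the same.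

Now the barriers themselves, taken in the same order of levels. How high is the climb from the open chain to the five-atom ring of the saddle point? The calculation gives a barrier of 8.2 kcal/mol in electronic energy above the minimum at the reactant end of the path at B3LYP-D3(BJ)/def2-SVP in the gas phase. With the dispersion term left out, it gives a barrier of 9.1 kcal/mol in electronic energy above the minimum at the reactant end of the path at B3LYP/def2-SVP//B3LYP-D3(BJ)/def2-SVP in the gas phase. The third level gives a barrier of 8.9 kcal/mol in electronic energy above the minimum at the reactant end of the path at M06-2X/def2-TZVP//B3LYP-D3(BJ)/def2-SVP in the gas phase.

What remains is the energy between the open chain and the closed ring. For the geometry's own level the calculation gives a reaction energy in electronic energy between the minima at the two ends of the path at B3LYP-D3(BJ)/def2-SVP in the gas phase that comes to -48.9 kcal/mol. The second level yields a reaction energy in electronic energy between the minima at the two ends of the path at B3LYP/def2-SVP//B3LYP-D3(BJ)/def2-SVP in the gas phase that comes to -48.4 kcal/mol. The third level yields a reaction energy in electronic energy between the minima at the two ends of the path at M06-2X/def2-TZVP//B3LYP-D3(BJ)/def2-SVP in the gas phase that comes to -53.0 kcal/mol.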